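The question is this: in `O[CH:2]=[O:9].C/[CH:8]=[CH:4]/C>>C[C@H:8]1[C@@H:2](O)[O:9][C@@H:4]1C`, where a hydroxyl group and a hydrogen sit on the carbonyl carbon C2 and a methyl group and a hydrogen sit on each of the alkene carbons C4 and C8, which bonds change, and what does the barrier of the step come to? What changes in this step is this: a carbon-carbon bond forms, a carbon-oxygen bond forms, a carbon-carbon double bond becomes a single bond and a carbon-oxygen double bond becomes a single bond; the class of this step holds steps that start from two molecules, taken from a public data set and computed anew, that share one pattern of such changes with it. In the steps of one class the same bonds change and the same ones share an atom; the members have at most 10 non-hydrogen atoms.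

The first molecule is formic acid, in which C2 carries a double bond to O9 and a single bond to the hydroxyl oxygen. O9 bears nothing beyond C2. The second molecule is a butene, in which C4 and C8 share the double bond and the two methyl groups are drawn trans across it. C8-C2 forms, joining the acid carbon to one alkene carbon. C4-O9 forms, joining the carbonyl oxygen to the other alkene carbon. C4-C8 drops to a single bond, and C2-O9 drops to a single bond. At the saddle point, the reacting atoms C2, O9, C4 and C8 form a ring of four atoms.

The product is an oxetane, with the new bonds closing its ring. In it, C2 bears the hydroxyl group and a hydrogen, while C4 and C8 each bear a methyl group and a hydrogen. O9 is the ring oxygen between C2 and C4, and C2, C4 and C8 are each drawn as stereocentres.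

One level throughout, B3LYP-D3(BJ)/def2-SVP, geometries and harmonic frequencies included; 298.15 K, ideal gases at 1 atm each; in this class two molecules meet at the saddle point; each barrier is taken from the separated molecules. The Gibbs free energy of activation is the electronic barrier plus the changes in zero-point energy and thermal enthalpy, plus the entropy term, which is minus the temperature times the change in entropy. A correction of +12.7 kcal/mol leads from this step's barrier of 53.7 kcal/mol in electronic energy to 66.4 kcal/mol in free energy. At the saddle point the two partners travel and tumble as one body; the free motion that is lost shows in the entropy term, +12.6 kcal/mol by itself. +13.7 kcal/mol is the median correction over 181 of the class's steps, and +12.1 kcal/mol to +15.3 kcal/mol holds four in five of them; the step told here lies inside that range. For a further step of the class: its electronic barrier plus 13.7 kcal/mol, margin 1.6 kcal/mol: enough in at least four of five counted steps. Checked on this step itself: 67.4 kcal/mol from the rule, 66.4 kcal/mol from the calculation, a distance of 1.0 kcal/mol, inside the margin.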